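Start with the groups in `CC[C:7](=O)[N:3](C)/[CH:9]=[N:8]/C1CC1>>CC[C:7](=O)[N:8](C1CC1)/[CH:9]=[N:3]/C`. C7 is a carbonyl carbon with an ethyl group on it, and it sits on N3. N3 also bears a methyl group and is joined to C9, a carbon with one hydrogen. C9 is double-bonded to N8, and N8 bears the cyclopropyl group. On the product side C7 sits on N8, N8 keeps its cyclopropyl group, and N3 keeps its methyl group and is double-bonded to C9. So C7-N8 forms and C7-N3 breaks, while N3-C9 rises to a double bond and C9-N8 drops to a single bond.

The step drawn here, read from left to right, is a 1,3-shift of an acyl group between the two nitrogens of an amidine.

The forecaster pictured the lone pair of N8 attacking C7 during the stretch of C7-N3. The forecaster thought that a cyclic transition state would carry a cost and that part of the amide conjugation would have to go. It judged that nothing at N8 or C7 would push the barrier very high. The forecaster argued that the two sides would be near mirror images. The forecaster reasoned that the cyclopropyl group would sit less comfortably on the amide nitrogen of the product than on the imine nitrogen of the reactant. It assumed that the electronic effects of the two alkyl groups would roughly cancel. It concluded that the product would lie on the uphill side of the reactant.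

Now the numbers. Convention for what comes next: unless the sentence names something else, read every energy as electronic energy at ωB97M-V/def2-TZVP on geometries from B3LYP-D3(BJ)/def2-SVP in the gas phase and every barrier as measured from the reactant at its lowest located minimum. The climb to the saddle point comes out as a barrier of 41.7 kcal/mol above the reactant at its lowest located minimum, in electronic energy at ωB97M-V/def2-TZVP//B3LYP-D3(BJ)/def2-SVP in the gas phase. Concerning that climb, the blind forecast of 30.0 kcal/mol for the barrier in electronic energy above the reactant at its lowest located minimum at ωB97M-V/def2-TZVP//B3LYP-D3(BJ)/def2-SVP in the gas phase came out 11.7 kcal/mol too low.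

A second zero is available: the minimum in which the path itself starts. That zero gives a barrier of 35.5 kcal/mol above the minimum at the reactant end of the path, in electronic energy at ωB97M-V/def2-TZVP//B3LYP-D3(BJ)/def2-SVP in the gas phase.

Next comes the method, with the structures held fixed. Keeping the structures of the saddle point and of the minima on both sides as B3LYP-D3(BJ)/def2-SVP gave them, the barrier in electronic energy above the reactant at its lowest located minimum in the gas phase is 41.8 kcal/mol at B3LYP-D3(BJ)/def2-SVP, 43.1 kcal/mol at B3LYP/6-31G(d), 40.4 kcal/mol at PBE0-D3(BJ)/def2-SVP, 41.6 kcal/mol at ωB97X-D/def2-SVP and 41.7 kcal/mol at ωB97M-V/def2-TZVP. Now each against the geometry's own level. For the smaller basis, going from B3LYP-D3(BJ)/def2-SVP to B3LYP/6-31G(d)//B3LYP-D3(BJ)/def2-SVP, in electronic energy in the gas phase, raises the barrier, counted from the reactant at its lowest located minimum, by 1.3 kcal/mol (this shift includes the effect of dropping the dispersion correction). Swapping the functional gives the next comparison: going from B3LYP-D3(BJ)/def2-SVP to PBE0-D3(BJ)/def2-SVP//B3LYP-D3(BJ)/def2-SVP, in electronic energy in the gas phase, lowers the barrier, counted from the reactant at its lowest located minimum, by 1.4 kcal/mol. One more swap of functional: going from B3LYP-D3(BJ)/def2-SVP to ωB97X-D/def2-SVP//B3LYP-D3(BJ)/def2-SVP, in electronic energy in the gas phase, moves the barrier, counted from the reactant at its lowest located minimum, by 0.2 kcal/mol: the two values count as about the same.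

Solvent comes last, two media with two models each. For the first medium, at B3LYP-D3(BJ)/def2-SVP, in electronic energy, a conductor-like polarizable continuum model of acetonitrile in place of the gas phase lowers the barrier, counted from the reactant at its lowest located minimum, by 1.9 kcal/mol. In its second model, at B3LYP-D3(BJ)/def2-SVP, in electronic energy, the SMD (solvation model based on density) continuum model of acetonitrile in place of the gas phase lowers the barrier, counted from the reactant at its lowest located minimum, by 1.4 kcal/mol. Then the other medium: at B3LYP-D3(BJ)/def2-SVP, in electronic energy, a conductor-like polarizable continuum model of toluene in place of the gas phase moves the barrier, counted from the reactant at its lowest located minimum, by 1.0 kcal/mol: the two values count as about the same. And its second model: at B3LYP-D3(BJ)/def2-SVP, in electronic energy, the SMD (solvation model based on density) continuum model of toluene in place of the gas phase moves the barrier, counted from the reactant at its lowest located minimum, by 0.7 kcal/mol: the two values count as about the same.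

Where the step leads comes at the end. The path ends with a reaction energy of -0.9 kcal/mol between the minima at the two ends of the path, in electronic energy at ωB97M-V/def2-TZVP//B3LYP-D3(BJ)/def2-SVP in the gas phase. The path also has a reaction energy of -0.4 kcal/mol between the minima at the two ends of the path, in electronic energy at B3LYP-D3(BJ)/def2-SVP in the gas phase. The step has a reaction energy of 3.0 kcal/mol between the reactant and the product, each at its lowest located minimum, in electronic energy at ωB97M-V/def2-TZVP//B3LYP-D3(BJ)/def2-SVP in the gas phase. The blind forecast of 1.0 kcal/mol for the reaction energy in electronic energy between the reactant and the product, each at its lowest located minimum at ωB97M-V/def2-TZVP//B3LYP-D3(BJ)/def2-SVP in the gas phase came out 2.0 kcal/mol too low, which counts as a hit.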